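The methyl member is `CC(C)[C:1](C)=[C:3]=O.C[CH:4]=[O:7]>>CC(C)[C@@:1]1(C)[C:3](=O)[O:7][C@@H:4]1C` and the methoxymethyl member is `CC(C)[C:1](C)=[C:3]=O.COC[CH:4]=[O:7]>>COC[C@@H:4]1[C@@:1](C)(C(C)C)[C:3](=O)[O:7]1`. The pair shown is made of two reactions of a single class: from left to right as drawn, a [2+2] cycloaddition of a ketene with a carbonyl compound to a beta-lactone each time.

One thing differs between the two drawings: C4 carries a methyl group in the methyl member and a methoxymethyl group in the methoxymethyl member. Left-hand side, both members: two separate molecules. One is the ketene `C[C:1](=[C:3]=O)C(C)C`, with C1 double-bonded to C3. The other is the carbonyl compound, with C4 double-bonded to O7: `C[CH:4]=[O:7]` in the methyl member, `COC[CH:4]=[O:7]` in the methoxymethyl member. Right-hand side: one molecule each, `CC(C)[C@@:1]1(C)[C:3](=O)[O:7][C@@H:4]1C` for the methyl member and `COC[C@H:4]1[O:7][C:3](=O)[C@:1]1(C)C(C)C` for the methoxymethyl member. Its four-membered ring runs C1, C3, O7, C4. New on this side are two bonds, C1-C4 and C3-O7. C1-C3 drops to a single bond, and so does C4-O7. Note for later: the changed group sits directly on C4, an atom whose bonds change, on both sides. On the left, C4 is the carbonyl carbon; on the right, it is the ring carbon bonded to C1 and O7. In the methoxymethyl member, a methylene carbon links C4 to the ether oxygen, so that oxygen stands two bonds away from C4. Neither of these two group atoms has a bond that changes.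

Neither the level nor the medium changes: each number is a reaction energy at B3LYP-D3(BJ)/def2-SVP in the gas phase; either member's reaction energy is a difference between the separate, relaxed molecules of the two sides: right-hand side less left-hand side; reaction energies are ranked with their signs, the more negative being the lower, and not ranked at 1.0 kcal/mol or less apart; reactants and products keep the structures optimised at B3LYP-D3(BJ)/def2-SVP, where their harmonic frequencies are computed as well; free energy is meant at 298.15 K, with each molecule as an ideal gas at 1 atm; two molecules end as one in both reactions: translation and rotation are given up for vibration, a loss of entropy that the free energy counts and the electronic energy does not. In electronic energy the reaction energy of the methyl member is -34.8 kcal/mol and that of the methoxymethyl member -36.4 kcal/mol; the difference comes to 1.6 kcal/mol, and the lower value belongs to the methoxymethyl member. In free energy, -15.8 kcal/mol is computed as the reaction energy of the methyl member, -17.6 kcal/mol as that of the methoxymethyl member; the two differ by 1.8 kcal/mol, with the methoxymethyl member the lower. On paper, the methoxymethyl member's reaction forwards and the methyl member's backwards add up to an exchange, whose energy is the methoxymethyl member's reaction energy less the methyl member's. The step from electronic energy to free energy changes the reaction energy of the methyl member by +19.0 kcal/mol and that of the methoxymethyl member by +18.8 kcal/mol; the difference reads -1.6 kcal/mol in electronic energy and -1.8 kcal/mol in free energy and so changes by 0.2 kcal/mol. Within the class (461 counted pairs from 357 reactions), signs aside, the median is 18.1 kcal/mol for a reaction energy's shift and 0.3 kcal/mol for a difference's change, and 0.7 kcal/mol bounds the change in eight pairs out of ten; a lower member can be named in electronic energy in 393 pairs: in free energy the same member is lower in 378, the other in none, and the call is too close in 15; that count includes this pair. If the pair is a new one of this class, the difference in electronic energy is kept as the estimate in free energy, with 0.7 kcal/mol either way covering eight cases out of ten; of the 393 ranked pairs the ranking survives in 378; the 0.3 kcal/mol of a difference compares with 18.1 kcal/mol for a reaction energy on its own: at least double; what is measured is the change of the kind of energy, not the error of the harmonic treatment. In this pair the difference changes by 0.2 kcal/mol, within the rule's 0.7 kcal/mol; in electronic energy as in free energy, the lower reaction energy belongs to the methoxymethyl member.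

How often such an estimate holds was counted on some computed cases of the class; for further cases it may hold less often.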